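Look for the bonds that have to be made and broken, named by their atom labels, in this reaction: `C[C:8](=[O:5])[N-:7][N+:4]#[C:2]c1ccc(Br)cc1>>C[c:8]1[o:5][c:2](-c2ccc(Br)cc2)[n:4][n:7]1`. As drawn, from left to right, this step is a ring closure of an N-acyl nitrile imine to a 1,3,4-oxadiazole.

What do you have at the start? One molecule, an open chain. At one end a methyl group sits on C8, and C8 carries O5 through a double bond. C8 is also bonded to N7, which bears a formal negative charge. N7 is bonded to N4, which bears a formal positive charge, and N4 is joined to C2 by a triple bond. C2 carries a phenyl ring with bromine in the para position.

Which bond has to be made? C2-O5 forms, joining the oxygen at one end of the chain to the carbon at the other. Which bond has to be broken outright? You will find none: every atom of the chain keeps the neighbours it has in the reactant. Does a second molecule enter? No, all the reacting atoms belong to this one chain.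

The remaining changes are changes of order, and you can read them off once you write the product with localised double bonds. C8-O5 drops to a single bond. N7-C8 rises to a double bond. C2-N4 drops from a triple to a double bond. The bond between the two nitrogens is drawn single on both sides.

What is new in the product? A five-membered ring of C8, O5, C2, N4 and N7, and a molecule with both formal charges gone. O5 now bridges C2 and C8, C2 bears the bromophenyl group, and C8 bears the methyl group.

In this class one molecule passes through the saddle point; level, geometries and harmonic frequencies: B3LYP-D3(BJ)/def2-SVP; an ideal gas, 298.15 K, 1 atm; barriers count from the reactant at its lowest located minimum. A Gibbs free energy of activation adds to the electronic barrier the changes in zero-point energy, thermal enthalpy and, times minus the temperature, entropy. The barrier goes from 5.9 kcal/mol in electronic energy to 6.9 kcal/mol in free energy: by +1.0 kcal/mol. By itself the entropy term is +1.9 kcal/mol: on one molecule's way to the saddle point, translation and nearly all rotation stay as they were. 97 reactions of the class are counted: their median correction is +0.8 kcal/mol, and four of five run from +0.4 kcal/mol to +1.4 kcal/mol; here it lies inside that range. What to try on a further reaction of the class: add 0.8 kcal/mol, allow a margin of 0.6 kcal/mol; at least four cases in five stayed inside that. This reaction's own sum, 6.7 kcal/mol, misses the computed 6.9 kcal/mol by 0.2 kcal/mol: inside the margin.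

How often such an estimate holds was counted on some computed cases of the class; for further cases it may hold less often.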